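`Cl[C:8]#[N+:3][O-:5].CO[C:6]1=[CH:1]CCC1=O`

C8-C6 and O5-C1 are the atom pairs to watch in this reaction: `Cl[C:8]#[N+:3][O-:5].CO[C:6]1=[CH:1]CCC1=O>>CO[C@:6]12C(=O)CC[C@H:1]1[O:5][N:3]=[C:8]2Cl`.

As drawn, from left to right, this step is a 1,3-dipolar cycloaddition of a nitrile oxide to an alkene.

What are the two molecules on the left? One is a chain of three heavy atoms plus a chlorine: C8 carries the chlorine and is triply bonded to N3, which bears a positive formal charge, and N3 is joined to O5, which bears a negative one. The other is a ring of five carbons holding the double bond C6-C1 and a ketone carbonyl.

Which bonds are made and which are gone? C8-C6 forms, and O5-C1 forms. No bond breaks outright: C6-C1 drops to a single bond, and C8-N3 drops to a double bond.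

What stands on the right? There is one molecule, with no formal charges, and a new ring of five atoms is fused to the carbocycle along C6-C1. It is drawn with stereocentres at C6 and C1.

What sits at the reacting atoms? C6 bears a methoxy group and is bonded to the carbonyl carbon. C1 bears a hydrogen and is bonded to a methylene carbon. C8 keeps its chlorine.

A reaction energy is the difference between the separate, relaxed molecules of the two sides; electronic energies in the gas phase are used throughout; both levels are run on one set of geometries, from B3LYP-D3(BJ)/def2-SVP.

At M06-2X/def2-TZVP this step's reaction energy is -46.1 kcal/mol; at ωB97M-V/def2-TZVP it is -51.0 kcal/mol, a shift of -4.9 kcal/mol.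

Within the class, over 1,539 counted steps, shifts run from -5.1 kcal/mol to -3.3 kcal/mol in eight cases of ten, with a median of -4.3 kcal/mol; this step is among those counted and lies inside that span.

With a further step of this class in hand, take 4.3 kcal/mol off the value at M06-2X/def2-TZVP, and the result estimates that step's reaction energy at ωB97M-V/def2-TZVP; 1.0 kcal/mol is the margin, that span's farthest reach from its median; it is the shift's spread that the margin measures: how near either level comes to the true value is another matter.

For this step the rule yields -46.1 kcal/mol less 4.3 kcal/mol, that is -50.4 kcal/mol; the calculation at ωB97M-V/def2-TZVP has -51.0 kcal/mol; the two values lie 0.6 kcal/mol apart, inside the margin.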